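`C[CH:6]=[N+:7]=[CH-:9].N[CH:3]=O`

The bonds to be made and broken, C9-H3, C6-C3 and C3-H3, are those of the reaction `C[CH:6]=[N+:7]=[CH-:9].N[CH:3]=O>>C[CH:6]([N:7]=[CH2:9])[C:3](N)=O`. In this step, as in every member of its class, a carbon-carbon bond forms, a carbon-hydrogen bond forms, a carbon-hydrogen bond breaks and a carbon-nitrogen double bond becomes a single bond; the members are steps that start from two molecules, all from a public data set and recomputed here. Membership goes by the changing bonds and by which of them share an atom, not by what else the molecules bear; the largest member has 9 non-hydrogen atoms. The molecule `C[CH:6]=[N+:7]=[CH-:9]` is a chain of three atoms joined by two double bonds, C6 to N7 and N7 to C9, with a methyl group and one hydrogen on C6. N7 carries a positive formal charge and C9, which bears one hydrogen, a negative one; the molecule is neutral overall. Its partner is formamide, `N[CH:3]=O`, in which C3 bears an amino group, a doubly bonded oxygen and the hydrogen H3. The hydrogen H3 passes from C3 to C9: the C3-H3 bond breaks and the C9-H3 bond forms. The new C6-C3 bond joins the two molecules, and C6-N7 drops to a single bond. In the product `C[CH:6]([N:7]=[CH2:9])[C:3](N)=O` both formal charges are gone: C6 bears the methyl group, one hydrogen, N7 and C3, C3 bears C6 where it bore H3, and C9 is a methylene end carrying the former H3 and a second hydrogen. The geometries come from B3LYP-D3(BJ)/def2-SVP; the barriers, electronic energies in the gas phase, count from the separated molecules. This step's barrier reads 19.4 kcal/mol at B3LYP-D3(BJ)/def2-SVP and 22.9 kcal/mol at ωB97M-V/def2-TZVP, a move by +3.5 kcal/mol. Among the 54 steps of its class computed alike the median move is +3.3 kcal/mol; between +0.2 kcal/mol and +5.4 kcal/mol lie eight of ten: this step lies inside that span. For a next step of this class computed alike, add the class's median to its barrier at B3LYP-D3(BJ)/def2-SVP and allow 3.1 kcal/mol either way for the barrier at ωB97M-V/def2-TZVP: in the class itself that held for eight of ten or more of the steps. With nothing added this step's barriers at B3LYP-D3(BJ)/def2-SVP and at ωB97M-V/def2-TZVP lie 3.5 kcal/mol apart; the sum with the median, 22.7 kcal/mol, is 0.2 kcal/mol off, within the allowance. This step belongs to the 54 steps counted.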